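In `COC[C:3]([C:6](C)=[CH2:4])=[N+:7]=[N-:2]>>COC[C:3]1=[C:6](C)[CH2:4][N:2]=[N:7]1`, a methoxymethyl group sits on C3, the diazo carbon, and a methyl group on C6, the internal alkene carbon next to it. As drawn, from left to right, this step is a 1,5-electrocyclisation of a vinyldiazo compound to a 3H-pyrazole. The reactant is an open-chain molecule whose diazo unit carries a formal positive charge on N7 and a formal negative charge on N2, the terminal nitrogen. C4 is the methylene end of the alkene and bears no substituent. The product is an uncharged five-membered ring holding two adjacent nitrogen atoms. Its one new bond is C4-N2, which forms between the methylene end and the terminal nitrogen and closes the ring. No sigma bond is broken in the drawing. C4-C6 drops to a single bond, and C6-C3 rises to a double bond. The double bond between the diazo carbon and the central nitrogen drops to a single bond, and the formal charges are gone from N7 and N2. The class is one in which one molecule becomes another; the two reaction energies told here are taken between the reactant and the product, each at its lowest located minimum, as the product side's energy less the reactant side's; energies, geometries and harmonic frequencies alike come from B3LYP-D3(BJ)/def2-SVP, gas phase; 298.15 K, every species an ideal gas at 1 atm. A correction of +1.7 kcal/mol leads from this step's reaction energy of -7.7 kcal/mol in electronic energy to -6.0 kcal/mol in free energy. By itself the entropy term is +1.3 kcal/mol: no molecule is gained or lost, so little free motion is traded for vibration or back; zero-point energy and thermal enthalpy make up the other +0.4 kcal/mol of the correction. Whatever the class, over 14,077 computed steps in which one molecule becomes another, the largest with 26 non-hydrogen atoms, the corrections have their median at 0.0 kcal/mol; -1.7 kcal/mol to +2.8 kcal/mol holds four in five; where no class is known, nothing is added to the electronic reaction energy; keep a margin of 2.8 kcal/mol. Set apart as this class, 97 counted steps show a median correction of +1.8 kcal/mol, with +1.0 kcal/mol to +2.4 kcal/mol for four in five; the step told here stands inside that range. The finer rule puts the reaction energy in free energy of a further step of the class at its electronic reaction energy plus 1.8 kcal/mol, margin 0.8 kcal/mol (how far that range reaches from its median); what the margin covers is the correction's spread, not the error of a reaction energy. Worked on this step, the rule by the count of molecules keeps -7.7 kcal/mol; computed: -6.0 kcal/mol; 1.7 kcal/mol apart, inside the count's margin of 2.8 kcal/mol. With the class known, -7.7 kcal/mol plus 1.8 kcal/mol comes to -5.9 kcal/mol, which leaves 0.1 kcal/mol to the computed -6.0 kcal/mol, inside the class's margin of 0.8 kcal/mol; of the two the class's rule lands nearer.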